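How high is the barrier for this step, and what does its transition state look like: `C/[C:3](=[CH:4]/[C:8](c1ccc(Cl)cc1)=[O:7])[O:5][CH:2]=O>>C[C:3](/[CH:4]=[C:8](/c1ccc(Cl)cc1)[O:7][CH:2]=O)=[O:5]`?

Seeing these structures, the forecaster pictured the formyl group swinging across from one oxygen of the chain to the other. Let us read the drawing the same way, atom by atom. On the left, the formyl carbon C2 is bound to O5, and O5 is bound to C3. C3 carries a methyl group and is drawn double to C4. C4 is joined to C8, and C8 carries the chlorophenyl ring and the carbonyl oxygen O7. On the right, C2 is bound to O7, C8-C4 is drawn double, and O5 is a ketone oxygen on C3. So O7-C2 forms and O5-C2 breaks, while C3-O5 rises to a double bond and O7-C8 and C4-C3 drop to single bonds.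

The step drawn here, read from left to right, is a 1,5-shift of an acyl group between the two oxygens of an enol ester of a 1,3-dicarbonyl compound.

What would somebody with only these drawings have in mind? The forecaster pictured C2 partly bound to both oxygens at the transition state. It reasoned that the small formyl carbon would be strongly electrophilic and easy to attack. It reasoned as well that the ketone oxygen would be a weak nucleophile, and that the departing oxygen would gain little stabilization. The forecaster concluded that a barrier would remain. The forecaster thought that the conjugation of the chloroaryl ring with the ketone on the left and with the enol ester on the right should roughly cancel. It concluded that the step should be close to thermoneutral, with the transition state near the midpoint. The forecaster expected both partial bonds to have similar lengths, with the forming bond very slightly the longer.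

Now to the calculation, one item at a time, beginning with the breaking bond. The calculation starts from an O5-C2 distance of 1.37 Å at the reactant end of the path, and the optimised structure has an O5-C2 distance of 1.68 Å at the transition state. The forecast of 1.95 Å for O5-C2 came out 0.27 Å too long.

The forming bond comes next. The product carries an O7-C2 distance of 1.38 Å at the product end of the path, and the optimised structure has an O7-C2 distance of 1.67 Å at the transition state. The forecast of 2.00 Å for O7-C2 came out 0.33 Å too long. O7-C2 at the transition state, 1.67 Å, and O5-C2, 1.68 Å, are about the same.

How far have the bonds come at that point? Bond orders are Wiberg bond orders in the IAO basis and charges are IAO charges, at B3LYP-D3(BJ)/def2-SVP. The two bonds to the moving carbon appear as O7-C2 with a bond order of 0.54 at the transition state and O5-C2 with a bond order of 0.53. Along the chain, the calculation has C8-C4 with a bond order of 1.34 and C4-C3 with a bond order of 1.36. The links from the chain to the oxygens appear as C3-O5 with a bond order of 1.38 and O7-C8 with a bond order of 1.35.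

The atoms tell their part as well. The reactant has -0.44 e on O7 at the reactant end of the path and -0.32 e on O5, and the calculation then has -0.37 e on O7 at the transition state and -0.37 e on O5. The carbon in transit has 0.42 e on C2 at the reactant end of the path and 0.42 e on C2 at the transition state.

Now put the progress into percentages. O7-C2 stands at 53% of its change in bond order, and O5-C2 stands at 49% of its change in bond order. On average the two forming and breaking bonds stand at 51% of their change in bond order, with a synchronicity of 0.96 at the transition state. At the transition state, O7-C2 and O5-C2 are about equally far along. The blind forecast that the transition state would be central holds: the transition state is central.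

That leaves the energies. The path runs in one stage. Unless something else is named, an energy here is a free energy (low modes after Grimme, 1 atm) at B3LYP-D3(BJ)/def2-TZVP on geometries from B3LYP-D3(BJ)/def2-SVP in the gas phase and a barrier is counted from the minimum at the reactant end of the path. Between the two ends, the calculation has a reaction energy of -0.2 kcal/mol at B3LYP-D3(BJ)/def2-TZVP//B3LYP-D3(BJ)/def2-SVP in the gas phase, in free energy (low modes after Grimme, 1 atm), between the minima at the two ends of the path. For the climb itself, it gives a 10.3 kcal/mol barrier at B3LYP-D3(BJ)/def2-TZVP//B3LYP-D3(BJ)/def2-SVP in the gas phase, in free energy (low modes after Grimme, 1 atm), above the minimum at the reactant end of the path. The blind forecast of 24.0 kcal/mol for the barrier in free energy (low modes after Grimme, 1 atm) above the minimum at the reactant end of the path at B3LYP-D3(BJ)/def2-TZVP//B3LYP-D3(BJ)/def2-SVP in the gas phase came out 13.7 kcal/mol too high.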